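`C/[CH:7]=[CH:3]\[CH:8]=[CH2:4].COC(=O)[CH:2]=[CH2:5]`

Two new bonds have to be made here: C4-C2 forms and C7-C5 forms. They join the ends of the diene `[CH2:4]=[CH:8]/[CH:3]=[CH:7]\C` to the two alkene carbons of the acrylate `[CH2:5]=[CH:2]C(=O)OC`. Within the diene, C4-C8 drops to a single bond and C3-C7 drops to a single bond, while C8-C3 rises to a double bond. In the acrylate, C2-C5 drops to a single bond. The product `COC(=O)[C@H:2]1[CH2:4][CH:8]=[CH:3][C@H:7](C)[CH2:5]1` is a cyclohexene that carries the ester group on C2 and the methyl group on C7. At the transition state the reacting atoms form a ring of six, endo, with the diene s-cis.

How high is the climb to that saddle point? And what does a chemist mean by that number, given that one saddle point can be quoted in several ways? A convention comes before any value: barriers are counted from the separated molecules; unless something else is named they are given in electronic energy, in the gas phase, at ωB97M-V/def2-TZVP//B3LYP-D3(BJ)/def2-SVP. On those terms the calculation finds a 22.1 kcal/mol barrier in electronic energy above the separated molecules at ωB97M-V/def2-TZVP//B3LYP-D3(BJ)/def2-SVP in the gas phase.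

That is bare electronic energy. What happens as the other contributions are put in, one at a time? Zero-point energy is the vibrational energy that a molecule keeps even in its lowest vibrational state. With it included, the saddle point stands at a 24.2 kcal/mol barrier in electronic energy with zero-point energy above the separated molecules at ωB97M-V/def2-TZVP//B3LYP-D3(BJ)/def2-SVP in the gas phase. The next kind of energy yields a 23.2 kcal/mol barrier in enthalpy above the separated molecules at ωB97M-V/def2-TZVP//B3LYP-D3(BJ)/def2-SVP in the gas phase. Then comes the free energy, where the computed value is a 37.4 kcal/mol barrier in free energy (harmonic, 1 atm) above the separated molecules at ωB97M-V/def2-TZVP//B3LYP-D3(BJ)/def2-SVP in the gas phase. How are the soft, floppy vibrations handled in that figure? Treating them differently leads to a 38.1 kcal/mol barrier in free energy (low modes after Grimme, 1 atm) above the separated molecules at ωB97M-V/def2-TZVP//B3LYP-D3(BJ)/def2-SVP in the gas phase. Which standard state is meant? With the other one, the same treatment of the vibrations leaves a 36.2 kcal/mol barrier in free energy (low modes after Grimme, 1 M) above the separated molecules at ωB97M-V/def2-TZVP//B3LYP-D3(BJ)/def2-SVP in the gas phase.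

All of these count from two molecules that do not feel each other. What if the count starts from the pair already sitting side by side? From that starting point the optimised structures show a 23.7 kcal/mol barrier in electronic energy above the complex of the two partners at ωB97M-V/def2-TZVP//B3LYP-D3(BJ)/def2-SVP in the gas phase. The companion figure is a 27.0 kcal/mol barrier in free energy (low modes after Grimme, 1 atm) above the complex of the two partners at ωB97M-V/def2-TZVP//B3LYP-D3(BJ)/def2-SVP in the gas phase. How far apart do the two zeros lie at the level of the geometries themselves? There, counted from the complex of the two partners the barrier in electronic energy at B3LYP-D3(BJ)/def2-SVP in the gas phase is 2.8 kcal/mol higher than counted from the separated molecules. Keep basis-set superposition in mind: with a double-zeta basis, partners that sit close use each other's basis functions, so the complex and the saddle point both come out a few kcal/mol too low relative to the separated molecules.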